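`CC(=O)[C:5](C)=[N+:7]=[N-:1].C[C:3](C)=[S:4]`

Start with what sits on the reacting atoms. In the diazo compound, C5 carries a methyl group and an acetyl group and is double-bonded to N7, which bears the positive formal charge, while N1 at the end of the chain bears the negative one. In the second molecule, C3 carries two methyl groups and is double-bonded to S4. Written with its labels, the step is `CC(=O)[C:5](C)=[N+:7]=[N-:1].C[C:3](C)=[S:4]>>CC(=O)[C@@:5]1(C)[N:7]=[N:1][C:3](C)(C)[S:4]1`. As drawn, from left to right, this step is a 1,3-dipolar cycloaddition of a diazo compound to a thiocarbonyl group.

What must change? Two bonds form, C5-S4 and N1-C3, and a ring of five atoms closes, made of C5, N7, N1, C3 and S4. C5-N7 drops to a single bond, and S4-C3 drops to a single bond.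

Where was the geometry found? The saddle point and the minima on both sides were optimised at B3LYP-D3(BJ)/def2-SVP, and at the saddle point the reacting atoms form a ring of five atoms. The carbonyl group on C5 is s-cis: its oxygen stands on the same side of its bond to C5 as the double bond C5-N7. Every other level you meet now is a single point on those structures. Two questions are open. How high is the barrier, and how far does its value differ from level to level?

One convention first: unless the sentence names something else, read every energy as electronic energy at B3LYP-D3(BJ)/def2-SVP in the gas phase and every barrier as measured from the separated molecules. The calculation gives a barrier that comes to 4.8 kcal/mol in electronic energy above the separated molecules at B3LYP-D3(BJ)/def2-SVP in the gas phase. For the two sides of the reaction you get a reaction energy that comes to -23.2 kcal/mol in electronic energy between the separate, relaxed molecules of the two sides at B3LYP-D3(BJ)/def2-SVP in the gas phase.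

Now change the basis set. The next level brings a barrier that comes to 8.4 kcal/mol in electronic energy above the separated molecules at B3LYP-D3(BJ)/def2-TZVP//B3LYP-D3(BJ)/def2-SVP in the gas phase. Beside it stands a reaction energy that comes to -18.9 kcal/mol in electronic energy between the separate, relaxed molecules of the two sides at B3LYP-D3(BJ)/def2-TZVP//B3LYP-D3(BJ)/def2-SVP in the gas phase. In electronic energy in the gas phase, the change from B3LYP-D3(BJ)/def2-SVP to B3LYP-D3(BJ)/def2-TZVP//B3LYP-D3(BJ)/def2-SVP raises the barrier, counted from the separated molecules, by 3.6 kcal/mol.

Keep that basis set and turn to another functional. Here you find a barrier that comes to 6.9 kcal/mol in electronic energy above the separated molecules at PBE0-D3(BJ)/def2-TZVP//B3LYP-D3(BJ)/def2-SVP in the gas phase. The two sides are separated by a reaction energy that comes to -27.3 kcal/mol in electronic energy between the separate, relaxed molecules of the two sides at PBE0-D3(BJ)/def2-TZVP//B3LYP-D3(BJ)/def2-SVP in the gas phase. In electronic energy in the gas phase, the change from B3LYP-D3(BJ)/def2-SVP to PBE0-D3(BJ)/def2-TZVP//B3LYP-D3(BJ)/def2-SVP raises the barrier, counted from the separated molecules, by 2.1 kcal/mol.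

What does a third functional on that basis set give? You read a barrier that comes to 7.8 kcal/mol in electronic energy above the separated molecules at ωB97M-V/def2-TZVP//B3LYP-D3(BJ)/def2-SVP in the gas phase. With it comes a reaction energy that comes to -29.6 kcal/mol in electronic energy between the separate, relaxed molecules of the two sides at ωB97M-V/def2-TZVP//B3LYP-D3(BJ)/def2-SVP in the gas phase. In electronic energy in the gas phase, the change from B3LYP-D3(BJ)/def2-SVP to ωB97M-V/def2-TZVP//B3LYP-D3(BJ)/def2-SVP raises the barrier, counted from the separated molecules, by 3.0 kcal/mol.

One level remains, with a different functional and a different basis set. It brings a barrier that comes to 9.6 kcal/mol in electronic energy above the separated molecules at ωB97X-D/6-311+G(d,p)//B3LYP-D3(BJ)/def2-SVP in the gas phase. For the two sides you have a reaction energy that comes to -27.0 kcal/mol in electronic energy between the separate, relaxed molecules of the two sides at ωB97X-D/6-311+G(d,p)//B3LYP-D3(BJ)/def2-SVP in the gas phase. In electronic energy in the gas phase, the change from B3LYP-D3(BJ)/def2-SVP to ωB97X-D/6-311+G(d,p)//B3LYP-D3(BJ)/def2-SVP raises the barrier, counted from the separated molecules, by 4.8 kcal/mol.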